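Look at the two molecules as drawn before you think about any energy. The first is `CC(C)C`, written with labels as `C[CH:1](C)[CH3:9]`. C1 is its central carbon: it carries two unlabelled methyl groups, the hydrogen H1, and the carbon C9, which in turn carries H9. The second molecule is `N/C=C\O`, with labels `N/[CH:6]=[CH:3]\O`. Here C6 bears the amino group, C3 bears the hydroxyl group, and a double bond joins C6 and C3.

What has to happen to reach `[CH2:9]=[C:1](C)C` and `N[CH2:6][CH2:3]O`? Two hydrogens cross over. C1-H1 breaks and C9-H9 breaks. C3-H1 forms and C6-H9 forms. C1-C9 rises to a double bond, and C6-C3 drops to a single bond. Count the reacting atoms round: C1, H1, C3, C6, H9, C9. At the transition state they form a ring of six atoms.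

What would you guess from the structures alone? A forecaster who saw no numbers reasoned as follows. The forecaster argued that two strong bonds from carbon to hydrogen would have to loosen in one go, with no polar help on the side that gives the hydrogens up, so the barrier should be costly. The forecaster thought that the amino and hydroxyl groups would both push into the double bond, and that this would keep the cost up. The forecaster judged the bond at the tertiary carbon to be the weaker of the two that must go, and it reasoned that the methyl groups could steady a partial positive charge on that carbon. It therefore expected C1-H1 to change before C3-H1. The forecaster assumed that what one side gives up and what the other side wins would roughly balance, so the transition state should be central. The forecaster pictured only a slight stagger between the two transfers, so the path should run in one stage.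

Now walk the path with me. Two conventions come before anything else. On energies, barriers are counted from the complex of the two partners; unless something else is named they are given in electronic energy, in the gas phase, at B3LYP-D3(BJ)/def2-SVP. On bonds, by bond order is meant the Wiberg bond order in the IAO basis, by charge the IAO charge.

Where do the four bonds to hydrogen stand on the reactant side of the climb? In the calculation, at 26% of the stretch of the path in which the bonds change the electronic energy at B3LYP-D3(BJ)/def2-SVP in the gas phase is 30.5 kcal/mol above the complex of the two partners, with C6-H9 at 1.78 Å (bond order 0.09), C3-H1 at 1.70 Å (0.10), C9-H9 at 1.11 Å (0.87), C1-H1 at 1.09 Å (0.83). Keep your eye on the same four bonds and go to the top. The saddle point of this path stands for a barrier of 53.3 kcal/mol in electronic energy above the complex of the two partners at B3LYP-D3(BJ)/def2-SVP in the gas phase. A second level on the same geometry yields a barrier of 60.4 kcal/mol in electronic energy above the complex of the two partners at ωB97M-V/def2-TZVP//B3LYP-D3(BJ)/def2-SVP in the gas phase. As to the height, the blind forecast of 48.0 kcal/mol for the barrier in electronic energy above the complex of the two partners at B3LYP-D3(BJ)/def2-SVP in the gas phase was 5.3 kcal/mol too low. Where on the path does that top lie? The blind forecast that the transition state would be central holds: judged by how far the bond changes have come, the transition state is central.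

Next look at the product end, and ask where H1 and H9 now sit. There, at 98% of the stretch of the path in which the bonds change the electronic energy at B3LYP-D3(BJ)/def2-SVP in the gas phase is 25.7 kcal/mol above the complex of the two partners, with C6-H9 at 1.10 Å (bond order 0.89), C3-H1 at 1.10 Å (0.90), C9-H9 at 1.86 Å (0.06), C1-H1 at 1.90 Å (0.05).

Do the two new bonds close one by one? The computed path says that along the path C6-H9 and C3-H1 change together. The blind forecast that the path would run in one stage holds: along the path the bonds change in one stage. That leaves the sequence at H1: the forecast that C1-H1 would change before C3-H1 along the path stays open: the calculation does not settle it.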